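`C=C[CH:9](C)[NH:2][CH:3](O)[CH2:5]C`

Which bonds have to be made and broken among the named atoms C3, C5, C9 and H9 in `C=C[CH:9](C)[NH:2][CH:3](O)[CH2:5]C>>C=C/[C:9](C)=[NH+:2]\[CH-:3]O.C[CH3:5]`? A carbon-hydrogen bond forms, a carbon-carbon bond breaks, a carbon-hydrogen bond breaks and a carbon-nitrogen single bond becomes a double bond: this pattern the step shares with the other members of its class, steps that start from one molecule, all from two public data sets, all recomputed at one level. The class takes in which changing bonds share an atom and leaves out all else in a structure; in size the members go up to 10 non-hydrogen atoms. What is the starting molecule? It is an open-chain secondary amine. N2 carries one hydrogen and joins two carbons, C9 and C3. C9 bears a vinyl group, a methyl group and H9. C3 bears a hydroxyl group, one hydrogen of its own and C5, and C5 is the methylene end of an ethyl group. Now read the changes at those atoms. C3-C5 breaks, and C3 no longer bears the ethyl group. C9-H9 breaks, and C9 has no hydrogen on it any more. C5-H9 forms, and you see that C5 now bears three hydrogens. What has the ethyl group become? It is ethane, one of the two products. And the other product? It is a single molecule with two formal charges on neighbouring atoms of its chain. N2 is drawn with a double bond to C9 and a positive formal charge, and C3 is drawn with a negative formal charge. The two charges balance, and the molecule is neutral overall. B3LYP-D3(BJ)/def2-SVP, gas phase, for energies, geometries and harmonic frequencies alike; in this class one molecule passes through the saddle point, and both barriers count from the minimum at the reactant end of the path. A barrier with zero-point energy is the electronic barrier plus the change in the energy that vibrations retain at absolute zero. This step's barrier: 72.8 kcal/mol in electronic energy, 67.2 kcal/mol with zero-point energy; the correction is -5.6 kcal/mol. 69 steps of the class are counted: their median correction is -5.8 kcal/mol, and four of five run from -6.5 kcal/mol to -4.4 kcal/mol; this step's correction lies inside that range. On a further step of the class take 5.8 kcal/mol off the electronic barrier and keep a margin of 1.4 kcal/mol: that held in at least four of five counted steps. The rule's answer for this step is 67.0 kcal/mol, the calculated barrier 67.2 kcal/mol; they part by 0.2 kcal/mol: inside the margin. With the geometries unchanged, a better level, ωB97M-V/def2-TZVP, gives this step an electronic barrier of 82.5 kcal/mol.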